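`C[C@H:8]1[CH:4]=[C:2](c2cc(F)cc(F)c2)[CH2:6][N:1]=[N:7]1`

Nothing has to be made here between atoms that are not already joined; two bonds have to be broken, as C8-N7 breaks and C6-N1 breaks, and both are ring bonds to nitrogen. The other four changes are changes of bond order among atoms that stay joined to each other: C8-C4 rises to a double bond, C2-C6 rises to a double bond, C4-C2 drops to a single bond and N1-N7 rises to a triple bond. The whole change is written `C[C@H:8]1[CH:4]=[C:2](c2cc(F)cc(F)c2)[CH2:6][N:1]=[N:7]1>>C/[CH:8]=[CH:4]/[C:2](c1cc(F)cc(F)c1)=[CH2:6].[N:1]#[N:7]`.

The reactant is `C[C@H]1C=C(c2cc(F)cc(F)c2)CN=N1`, with labels `C[C@H:8]1[CH:4]=[C:2](c2cc(F)cc(F)c2)[CH2:6][N:1]=[N:7]1`. It is a single six-membered ring of four carbon atoms and two nitrogen atoms, running through C8, C4, C2, C6, N1 and N7 and back to C8. As drawn, the ring has two double bonds, one between C4 and C2 and one between N1 and N7. C8 and C6 are the two saturated ring carbons, and each is joined to one nitrogen atom. C8 carries a methyl group and one hydrogen and is the one stereocentre of the molecule, drawn with a defined configuration. C6 is a methylene group with no other substituent, and C4 carries one hydrogen. C2 carries the aryl group, a difluorophenyl ring whose two fluorine atoms stand meta to the point of attachment and meta to each other.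

Two molecules come out. One is dinitrogen, `[N:1]#[N:7]`, made of N1 and N7 alone. The other is the open-chain diene `C=C(/C=C/C)c1cc(F)cc(F)c1`, with labels `C/[CH:8]=[CH:4]/[C:2](c1cc(F)cc(F)c1)=[CH2:6]`, whose four-carbon unit runs C8, C4, C2, C6. The methyl group stays on C8, now one end of that unit and no longer a stereocentre; it is drawn on the opposite side of the double bond from C2. The aryl group stays on C2, now an inner carbon of the diene, beside C6, which has become a methylene end.

For this reaction's class there is a card, counted over 36 reactions that we computed ourselves; as drawn, each is a retro-Diels-Alder loss of dinitrogen from a 3,6-dihydropyridazine to a diene, and each has a path that joins its two ends; all of them are computed here along the path that forms the new stereogenic double bond in the (E) form, start from a 3,6-dihydropyridazine with groups beside nitrogen and on the double bond, and vary in the group on a double-bond carbon of 3,6-dihydropyridazine, with a fixed methyl group on the saturated ring carbon on the far side of the double bond. The level is ωB97M-V/def2-TZVP//B3LYP-D3(BJ)/def2-SVP in the gas phase, the energies are electronic, and a barrier counts from the minimum at the reactant end of the path. Eight of ten barriers of the card lie between 11.6 kcal/mol and 12.9 kcal/mol; the median is 12.3 kcal/mol. Tried on its own members, each left out in turn, the median of the others misses the calculated barrier by 0.5 kcal/mol on the mean; 97% of these estimates lie within two kcal/mol. The card's estimate for this reaction, made without it, comes to 12.3 kcal/mol. The barrier from the calculation itself is 12.1 kcal/mol. Among the card's barriers this one lies inside the span that holds eight of ten. The estimate is 0.2 kcal/mol too high; this miss is smaller than the card's mean error, 0.5 kcal/mol. At the saddle point, C8-N7 measures 1.84 Å to 1.90 Å in eight of ten of the card's reactions, 1.87 Å by the card's estimate and 1.90 Å in the calculation; C6-N1 measures 1.74 Å to 1.81 Å in eight of ten of the card's reactions, 1.78 Å by the card's estimate and 1.75 Å in the calculation. Judged by how far the bond changes have come, the transition state is early.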